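`COC(OC)[C:8](=[O:2])/[CH:4]=[C:3](/C)[O:6][C:5](C)=O`

Look for the bond to be made, O2-C5, and the bond to be broken, O6-C5, in the reaction as drawn: `COC(OC)[C:8](=[O:2])/[CH:4]=[C:3](/C)[O:6][C:5](C)=O>>COC(OC)/[C:8]([O:2][C:5](C)=O)=[CH:4]/[C:3](C)=[O:6]`. As drawn, from left to right, this step is a 1,5-shift of an acyl group between the two oxygens of an enol ester of a 1,3-dicarbonyl compound.

What is the reactant, then? Read it from the left. A carbon bearing two methoxy groups and one hydrogen is attached to C8, and C8 is a ketone carbon, double-bonded to O2. On its other side C8 is joined to C4, a carbon with one hydrogen. C4 is double-bonded to C3, and C3 bears a methyl group and O6. O6 is an ester oxygen: it carries C5, the carbonyl carbon of an acetyl group, and C5 bears a methyl group and its own doubly bonded oxygen. Across the double bond between C4 and C3, C8 and O6 stand on the same side as drawn. Neither molecule holds a ring.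

What travels? The acetyl group, whole, from O6 to O2. And what happens to the chain between those two oxygens? O2-C5 forms and O6-C5 breaks. In the same step C8-C4 rises to a double bond, C3-O6 rises to a double bond, O2-C8 drops to a single bond and C4-C3 drops to a single bond. The two methoxy groups and the methyl groups on C3 and C5 take part in none of these changes.

What is new in the product, `COC(OC)/[C:8](=[CH:4]/[C:3](C)=[O:6])[O:2][C:5](C)=O`? The acetyl group now stands on O2, C3 is a ketone carbon, and across the new double bond between C8 and C4, O2 and C3 stand on the same side as drawn.

Electronic energies in the gas phase, barriers from the reactant at its lowest located minimum; both levels on geometries from B3LYP-D3(BJ)/def2-SVP. Between B3LYP/def2-SVP and B3LYP-D3(BJ)/def2-SVP this step's barrier moves by +0.3 kcal/mol: from 12.0 kcal/mol to 12.3 kcal/mol. Over 160 steps of the class, computed alike, that change has a median of -0.1 kcal/mol; its middle eight tenths run from -1.7 kcal/mol to +0.3 kcal/mol: this step lies at the upper edge of that span. A small median move, -0.1 kcal/mol: on a next step of this class computed alike allow for 1.6 kcal/mol around the barrier at B3LYP/def2-SVP with the median added: so near the sum came to the barrier at B3LYP-D3(BJ)/def2-SVP in eight of ten or more of these steps. For this step the sum is 11.9 kcal/mol and the barrier at B3LYP-D3(BJ)/def2-SVP 12.3 kcal/mol: 0.4 kcal/mol apart, within the allowance.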